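`N[C:2](=O)[CH:4]1[CH2:3][CH2:1][N:6](C(=O)CSc2c(O)nc3ccc(C(F)(F)F)cc3c2-c2cc(Cl)ccc2O)[CH2:5][CH2:7]1`

A primary amide hangs from C4, through its carbonyl carbon C2. An acyl arm hangs from N6. I draw the whole molecule now: `N[C:2](=O)[CH:4]1[CH2:3][CH2:1][N:6](C(=O)CSc2c(O)nc3ccc(C(F)(F)F)cc3c2-c2cc(Cl)ccc2O)[CH2:5][CH2:7]1`

I follow the arm outward. The carbonyl on N6 leads to a methylene, then to a sulfur, then to a quinoline. That quinoline carries a hydroxy group, a trifluoromethyl group and a chlorinated hydroxyphenyl ring. All of that stays at the far end of the arm. My eyes go back to the saturated ring, C7-C5-N6-C1-C3-C4. Across it from N6 stands C4. C1 and C5 flank N6. C3 and C7 flank C4. N6 has three neighbours: C1, C5 and the carbonyl carbon of the arm.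

The step is a piperidine ring leaving its chair.

I need one source for shapes and numbers.

Both energies and geometries rest on a neural network potential named OrbMol v2.

The drawing leaves several things open. Where does C2 point at the start? What are the two minima? Does the ring pucker more deeply along the way? Does N6 stay planar with its three neighbours? How much does the climb cost, and where does the path come to rest?

I take the shapes first. The chair is the one in which C2 on C4 is equatorial. A chair lies at the start and a twist-boat at the end. In the chair the ring's puckering amplitude is 0.56 Å, at the transition state 0.55 Å, in the twist-boat 0.75 Å. The sum of the three bond angles at N6 moves from about 360° through 360° in the transition state to about 360°.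

Before the energies, I note the standard behind them.

The potential was fitted to ωB97M-V in def2-TZVPD.

I set my zero next.

Barriers count from the starting form, as gas-phase electronic energy.

The path crosses a saddle point 10.0 kcal/mol above the start.

The barrier belongs to a single starting conformer.

The end lies 3.2 kcal/mol above the start. I add a return barrier of 6.8 kcal/mol to the ledger.

The step stops short of the inverted chair, which was not calculated.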